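As drawn, the reaction `COc1ccc(/[CH:3]=[CH:7]/[CH2:1][O:8][C:6]#[N:9])cc1>>COc1ccc([C@H:3]([CH:7]=[CH2:1])[N:9]=[C:6]=[O:8])cc1` has a para-methoxyphenyl group on C3, with the methoxy group on the benzene ring at the position opposite the chain. As drawn, from left to right, this step is a [3,3]-sigmatropic rearrangement of an allylic cyanate or thiocyanate to an isocyanate or isothiocyanate. In the reactant, C3 bears that aryl group and one hydrogen, and a trans double bond joins it to C7, which bears one hydrogen. A single bond joins C7 to C1, a methylene carbon. C1 carries O8, and O8 carries the cyano group, whose carbon is C6 and whose nitrogen is N9, the two joined by a triple bond. N9 stands at the end of the chain and has no substituent beyond C6. The reacting atoms are C3, C7, C1, O8, C6 and N9; the benzene ring and the methoxy group stand outside this run, and none of their bonds changes. Of the two carbon ends of the allyl unit, C3 carries the aryl group and C1 carries only hydrogens and O8. The N9-C3 bond forms and the O8-C1 bond breaks. The C7-C3 bond drops to a single bond, and the C1-C7 bond rises to a double bond. The N9-C6 bond drops from a triple to a double bond, and the C6-O8 bond rises to a double bond. At the saddle point, the reacting atoms form a ring of six atoms. In the product, C3 bears the aryl group, one hydrogen, a vinyl group made up of C7 and C1, and the isocyanate group through N9; this makes C3 a stereocentre, drawn as one enantiomer. Counted from the reactant at its lowest located minimum: electronic energies, gas phase, geometries from B3LYP-D3(BJ)/def2-SVP throughout. 14.2 kcal/mol at B3LYP/def2-SVP, 11.8 kcal/mol at B3LYP-D3(BJ)/def2-SVP: this step's barrier moves by -2.4 kcal/mol between the two. Over 165 steps of the class, computed alike, that change has a median of -1.8 kcal/mol; its middle eight tenths run from -2.7 kcal/mol to -0.8 kcal/mol: this step lies inside that span. Add the class's median to a barrier at B3LYP/def2-SVP: in eight of ten or more of these steps the sum lay within 1.0 kcal/mol of the barrier at B3LYP-D3(BJ)/def2-SVP; on a next step of the class allow for as much. Tried on this step: 12.4 kcal/mol expected, 11.8 kcal/mol found at B3LYP-D3(BJ)/def2-SVP: off by 0.6 kcal/mol, inside the allowance.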